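`C/[CH:3]=[CH:1]/[N-:2][N+:5]#[C:9]c1ccncc1`

Two substituents flank the reacting chain in this case: a methyl group on C3 and a pyridine ring on C9, joined through the ring carbon opposite the ring nitrogen. C1 carries hydrogen, and between C1 and C9 stand N2, with a formal negative charge, and N5, with a formal positive one. The reaction as drawn is `C/[CH:3]=[CH:1]/[N-:2][N+:5]#[C:9]c1ccncc1>>C[C@H:3]1[CH:1]=[N:2][N:5]=[C:9]1c1ccncc1`. As drawn, from left to right, this step is a 1,5-electrocyclisation of an N-vinyl nitrile imine.

One bond forms, C9-C3, and it closes a five-membered ring of C3, C1, N2, N5 and C9. C1-C3 drops to a single bond, and N2-C1 rises to a double bond. C9-N5 is drawn triple in the reactant and double in the product. The saddle point and the minima on both sides were optimised at B3LYP-D3(BJ)/def2-SVP, and every other level here is a single point on those structures. How high is the barrier to this closure, and how far does the number differ from level to level? What reaction energy belongs to each level?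

Unless something else is named, an energy here is an electronic energy at B3LYP-D3(BJ)/def2-SVP in the gas phase and a barrier is counted from the reactant at its lowest located minimum. Ring closure from `C/C=C/[N-][N+]#Cc1ccncc1` meets an 18.2 kcal/mol barrier at B3LYP-D3(BJ)/def2-SVP in the gas phase, in electronic energy, above the reactant at its lowest located minimum. Single points supply the other barriers, and with a change of basis set the calculation has a 15.2 kcal/mol barrier at B3LYP-D3(BJ)/6-31G(d)//B3LYP-D3(BJ)/def2-SVP in the gas phase, in electronic energy, above the reactant at its lowest located minimum. Changing functional and basis set together brings a 16.8 kcal/mol barrier at PBE0-D3(BJ)/def2-TZVP//B3LYP-D3(BJ)/def2-SVP in the gas phase, in electronic energy, above the reactant at its lowest located minimum. Next comes a 16.0 kcal/mol barrier at ωB97X-D/def2-TZVP//B3LYP-D3(BJ)/def2-SVP in the gas phase, in electronic energy, above the reactant at its lowest located minimum. The remaining level brings a 16.6 kcal/mol barrier at M06-2X/6-311+G(d,p)//B3LYP-D3(BJ)/def2-SVP in the gas phase, in electronic energy, above the reactant at its lowest located minimum.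

Now the reaction energies. For the closure of the ring, the optimised structures give a reaction energy of -35.8 kcal/mol at B3LYP-D3(BJ)/def2-SVP in the gas phase, in electronic energy, between the reactant and the product, each at its lowest located minimum. The single points begin with a reaction energy of -40.7 kcal/mol at B3LYP-D3(BJ)/6-31G(d)//B3LYP-D3(BJ)/def2-SVP in the gas phase, in electronic energy, between the reactant and the product, each at its lowest located minimum. Next comes a reaction energy of -41.5 kcal/mol at PBE0-D3(BJ)/def2-TZVP//B3LYP-D3(BJ)/def2-SVP in the gas phase, in electronic energy, between the reactant and the product, each at its lowest located minimum. Then the calculation has a reaction energy of -45.5 kcal/mol at ωB97X-D/def2-TZVP//B3LYP-D3(BJ)/def2-SVP in the gas phase, in electronic energy, between the reactant and the product, each at its lowest located minimum. The remaining level brings a reaction energy of -45.7 kcal/mol at M06-2X/6-311+G(d,p)//B3LYP-D3(BJ)/def2-SVP in the gas phase, in electronic energy, between the reactant and the product, each at its lowest located minimum.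

Each barrier can now be set against the one at the level of the optimisation, in the same order. From B3LYP-D3(BJ)/def2-SVP to B3LYP-D3(BJ)/6-31G(d)//B3LYP-D3(BJ)/def2-SVP the barrier, counted from the reactant at its lowest located minimum, falls by 3.0 kcal/mol; both barriers are in electronic energy in the gas phase. Next, from B3LYP-D3(BJ)/def2-SVP to PBE0-D3(BJ)/def2-TZVP//B3LYP-D3(BJ)/def2-SVP the barrier, counted from the reactant at its lowest located minimum, falls by 1.4 kcal/mol; both barriers are in electronic energy in the gas phase. Then, from B3LYP-D3(BJ)/def2-SVP to ωB97X-D/def2-TZVP//B3LYP-D3(BJ)/def2-SVP the barrier, counted from the reactant at its lowest located minimum, falls by 2.2 kcal/mol; both barriers are in electronic energy in the gas phase. For the remaining level, from B3LYP-D3(BJ)/def2-SVP to M06-2X/6-311+G(d,p)//B3LYP-D3(BJ)/def2-SVP the barrier, counted from the reactant at its lowest located minimum, falls by 1.6 kcal/mol; both barriers are in electronic energy in the gas phase.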